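You ask which carbon of this alkene takes the hydrogen, so let us begin with the step itself: `[RhH:1]<-1(<-[CH:5](OC(N2C(C[C@@H]3[C@@H]2CC[C@H]3C(OCc2ccccc2)=O)=O)=O)=[CH2:6]1)(<-[P:4](C(C)(C)C)(C(C)(C)C)C(C)(C)C)(<-[C-:3]#[O+])<-[C-]#[O+]>>[Rh:1](<-[P:4](C(C)(C)C)(C(C)(C)C)C(C)(C)C)(<-[C-]#[O+])(<-[C-:3]#[O+])[C@H:5](OC(=O)N1C(=O)C[C@H]2[C@H](C(=O)OCc3ccccc3)CC[C@@H]21)[CH3:6]`

Both energies and geometries rest on OrbMol v2, a neural network potential.

Start at the far end of the drawing, with the benzyl ester. Its carbonyl carbon hangs on a five-membered carbocycle, and that ring shares one bond with a five-membered lactam. The lactam nitrogen carries a carbamate, whose singly bonded oxygen leads to C5. From C5 the alkene bond runs to the terminal carbon C6, and this pair sits on Rh1, with H1 beside it on the metal. Arrows in the drawing mark ligand atoms that lend electrons to the metal, and arrows from neighbouring carbons stand together for one side-on hold. At the start Rh1 carries tri-tert-butylphosphine and two carbon monoxide ligands.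

The drawing shows an insertion of an alkene into a rhodium-hydrogen bond that gives the branched alkyl.

The labels answer your question: in the drawing C6-H1 forms while Rh1-H1 and Rh1-C6 break.

The drawing leaves some things open. How does the alkene face the hydrogen before anything moves? The alkene starts turned across the bond from Rh1 to H1 and must line up on the way. How many ligand arrangements enter the picture? One arrangement of the ligands was computed.

What happens to the hydrogen on its way across? Rh1-H1 goes from 1.54 Å at the outset to 1.61 Å at the top, and C6-H1 is 1.57 Å at the top and 1.09 Å at the finish. How do the carbons hold the metal at the saddle point? Rh1-C6 is 2.23 Å at the top, and Rh1-C5 is 2.08 Å at the top. What becomes of the alkene bond? C5-C6 is 1.38 Å at the outset, 1.43 Å at the top and 1.52 Å at the finish. And the other ligands? Rh1-C3 is 1.93 Å at the outset and 1.95 Å at the top, and at the outset Rh1-P4 is 2.51 Å, at the top 2.46 Å.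

OrbMol v2 imitates ωB97M-V/def2-TZVPD, and a small network taught at that level on similar steps corrected the electronic energies. Zero-point energy is left out of the electronic energies, while a hydrogen moves in this step.

The scale is gas-phase electronic energy, from the starting minimum. The path opens with a climb of 17.7 kcal/mol to the saddle point.

The barrier is that of one initial conformer.

Counted from the start, the final form is 6.3 kcal/mol lower.

The earlier and later steps of the cycle were left out.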